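`C/[N+:7]([O-:9])=[CH:2]/C1CC1.N#CC[CH:8]=[CH2:4]`

Bonds to make: C2-C4 and O9-C8, in `C/[N+:7]([O-:9])=[CH:2]/C1CC1.N#CC[CH:8]=[CH2:4]>>C[N:7]1[O:9][C@@H:8](CC#N)[CH2:4][C@H:2]1C1CC1`. Bonds to demote: C2-N7 drops to a single bond and C4-C8 drops to a single bond. No bond breaks outright, so every atom of both partners ends up in one product molecule.

Left-hand partner: a nitrone. N7 carries a methyl group, a formal plus charge and O9, and O9 carries the formal minus charge. N7 is double-bonded to C2, which bears one hydrogen and the cyclopropyl ring. As drawn, the methyl group and the cyclopropyl ring stand on opposite sides of that double bond.

Right-hand partner: a terminal alkene. C4 is the methylene end. C8 is the inner carbon, with one hydrogen and the cyanomethyl arm, a methylene joined to the cyano group.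

Now walk the connections. The three-atom stretch C2, N7, O9 and the two-atom stretch C4, C8 get joined at both ends: C2 goes to the methylene end C4, and O9 goes to C8, the carbon with the arm. Going round from nitrogen, the new ring reads N7, O9, C8, C4, C2, and back to N7. The product is a five-membered ring with nitrogen and oxygen adjacent, an isoxazolidine. The methyl group stays on N7, the cyclopropyl ring stays on C2, and the cyanomethyl arm stays on C8. C4 is the ring methylene between C2 and C8. Both C2 and C8 are stereocentres in the product as drawn. The formal charges on N7 and O9 are gone there. The three-membered ring and the cyano group come through as drawn.

So what is the height of the pass on the way to this product?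

Energies are electronic, at B3LYP-D3(BJ)/def2-SVP; the barrier is counted from the complex of the two partners; each number in a solvent rests on single points at the gas-phase geometries and is set against the gas phase; 0.5 kcal/mol or less counts as about the same. The calculation finds a barrier of 15.8 kcal/mol in the gas phase for the exo saddle point. In the conductor-like model acetonitrile raises the barrier by 1.3 kcal/mol and toluene raises it by 0.7 kcal/mol. In SMD acetonitrile raises the barrier by 1.0 kcal/mol and toluene raises it by 0.7 kcal/mol. For each solvent the two continuum models, the conductor-like one and SMD, give barriers within 0.5 kcal/mol of each other. The charges are IAO charges. The labelled atoms are C2, N7 and O9 of the nitrone and C4 and C8 of the alkene; at them C2-C4 forms, O9-C8 forms, C2-N7 drops to a single bond and C4-C8 drops to a single bond. The labelled atoms bear 0.27 e less charge, whatever its sign, at the transition state than at the reactant end of the path. Take 100 steps computed alike whose labelled atoms bear over 0.10 e less charge, signs aside, at the transition state: acetonitrile in the conductor-like model lowers the barrier in 31 of them, leaves it about the same in 36 and raises it in 33; this step is among the 33 with the higher barrier; in SMD acetonitrile raises this step's barrier.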